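The bonds to be made in `CC=[C:3]=[O:7].C[C:6](F)=[C:2]=O>>C/C=[C:3]1/[O:7][C:2](=O)[C@:6]1(C)F` are C6-C3 and C2-O7. As drawn, from left to right, this step is a [2+2] cycloaddition of two ketenes to a 4-alkylidene beta-lactone (the diketene type). The left side holds two separate molecules. One is methylketene, `CC=[C:3]=[O:7]`, with C3 as its central carbon and O7 as its oxygen. The other is `C[C:6](F)=[C:2]=O`, a ketene with C2 as its central carbon and C6 as its end carbon, and C6 carries a fluorine and a methyl group. The right side holds one molecule, `C/C=[C:3]1/[O:7][C:2](=O)[C@:6]1(C)F`, built on a four-membered ring. The new bond C6-C3 joins the end carbon of the fluorinated ketene to the central carbon of methylketene. The new bond C2-O7 joins the central carbon of the fluorinated ketene to the oxygen of methylketene. C6-C2 drops to a single bond. C3-O7 drops to a single bond. No bond is lost outright on the product side. C6 is now a stereocentre, drawn as one configuration. The double bond outside the ring at C3 is drawn with one defined geometry. A single level serves throughout, B3LYP-D3(BJ)/def2-SVP in the gas phase, for geometries and harmonic frequencies too; for both reaction energies the reactant side's energy is taken off the product side's: a difference between the separate, relaxed molecules of the two sides; throughout this class two molecules become one. In electronic energy the reaction energy is -41.5 kcal/mol, with zero-point energy -37.4 kcal/mol: this step's correction comes to +4.1 kcal/mol. The correction is a change in zero-point energy, the energy that every vibration keeps even at absolute zero: one molecule made from two has more vibrations than the two had together. Class aside, over 22,029 computed steps in which two molecules become one, none larger than 28 non-hydrogen atoms, the median of the corrections is +4.5 kcal/mol and four in five fall between +3.4 kcal/mol and +5.6 kcal/mol; so a step of no known class is estimated by its electronic reaction energy plus 4.5 kcal/mol, with 1.1 kcal/mol as the margin. That margin comes from the classes counted, most of them cycloadditions, and holds less often outside them. In this one class 134 steps are counted: median correction +4.1 kcal/mol, four fifths of them between +3.8 kcal/mol and +4.7 kcal/mol; the step told here stands inside that range. On a further step of the class the estimate of the reaction energy with zero-point energy is its electronic reaction energy plus 4.1 kcal/mol, give or take 0.6 kcal/mol, as far as that range reaches from the median; both margins are on the correction between the two kinds of energy, neither on the level's own error. For this step the coarser estimate is -37.0 kcal/mol, the computed value -37.4 kcal/mol: 0.4 kcal/mol away, inside the coarser rule's margin of 1.1 kcal/mol. With the class's median, -41.5 kcal/mol plus 4.1 kcal/mol, the estimate for this step, -37.4 kcal/mol, meets the computed value to the tenth; of the two the class's rule lands nearer.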